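`C[C:2]#[C:5]C.COC(=O)C[S:7][OH:4]`

As drawn, a methyl group sits on each of the two alkyne carbons, C2 and C5, and the sulfur S7 bears a methylene group that carries the methyl ester group: `C[C:2]#[C:5]C.COC(=O)C[S:7][OH:4]>>COC(=O)C[S@:7](/[C:5](C)=[CH:2]/C)=[O:4]`.

As drawn, from left to right, this step is a syn addition of a sulfenic acid to an alkyne over five centres, giving the vinyl sulfoxide.

The left side holds two separate molecules. One is the alkyne `C[C:2]#[C:5]C`, a straight chain of four carbons with the triple bond C2-C5 at its centre. The other is the sulfenic acid `COC(=O)C[S:7][OH:4]`, in which S7 carries O4 and O4 carries H4. The right side holds one molecule, the vinyl sulfoxide `C/[CH:2]=[C:5](\C)[S@:7](=[O:4])CC(=O)OC`. H4 passes from O4 to C2: the O4-H4 bond breaks and the C2-H4 bond forms. The C5-S7 bond forms as well, and it joins the two molecules. C2-C5 is drawn as a triple bond on the left and as a double bond on the right. In the product, C2 bears a methyl group and the former H4, while C5 bears a methyl group and S7. S7 has three partners there: the methylene carbon, C5 and O4. The sulfur-oxygen bond is drawn single on the left and double on the right, and S7 is drawn with a defined configuration.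

Each reaction energy is taken between the separate, relaxed molecules of the two sides; the geometries come from B3LYP-D3(BJ)/def2-SVP and stay the same at both levels; electronic energies in the gas phase are used throughout. From B3LYP-D3(BJ)/def2-SVP to B3LYP-D3(BJ)/def2-TZVP this step's reaction energy goes from -21.6 kcal/mol to -27.7 kcal/mol, a shift of -6.1 kcal/mol. Over 339 counted steps of this class, the median shift is -6.0 kcal/mol and eight of ten fall between -6.6 kcal/mol and -4.5 kcal/mol; this step, one of those counted, lies inside that span. On a further step of the class, take 6.0 kcal/mol off its reaction energy at B3LYP-D3(BJ)/def2-SVP to estimate the one at B3LYP-D3(BJ)/def2-TZVP, give or take 1.5 kcal/mol, as far as that span reaches from the median; such a margin covers the move from one level to the other and says nothing of the error left at the second. On this step: -21.6 kcal/mol less 6.0 kcal/mol gives -27.6 kcal/mol; the calculation at B3LYP-D3(BJ)/def2-TZVP has -27.7 kcal/mol; the difference, 0.1 kcal/mol, is inside the margin; the rule aside, 6.1 kcal/mol separates the value at B3LYP-D3(BJ)/def2-SVP from the value at B3LYP-D3(BJ)/def2-TZVP.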